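Which of the two alkene carbons sits closer to the cyclopentadiene at the transition state? Read the reaction as drawn: `COc1cc(OC)c(C2CCN(C)CC2)c(O)c1C(=O)/[CH:7]=[CH:6]/c1c(Cl)cccc1Cl.C1[CH:3]=[CH:4][CH:9]=[CH:8]1>>COc1cc(OC)c(C2CCN(C)CC2)c(O)c1C(=O)[C@H:7]1[C@H:6](c2c(Cl)cccc2Cl)[C@@H:3]2C[C@H:8]1[CH:9]=[CH:4]2`. This is a Diels-Alder reaction.

What has to change? C6-C3 and C7-C8 form. C7-C6 falls to a single bond, C3-C4 and C9-C8 drop to single bonds too, and C4-C9 becomes double. In the product, the methylene carbon bridges C3 and C8.

What sits on the reacting atoms? C7 carries the carbonyl group, and the far side of that carbonyl holds a benzene ring with a hydroxy group, two methoxy groups and a piperidine ring with a methyl group on nitrogen. C6 carries a phenyl ring with a chlorine on each carbon beside the point of attachment. C3, C4, C9 and C8 carry one hydrogen each. You see that the alkene has different groups on its two carbons. Does that make the new bonds differ at the saddle point? OrbMol v2 (a neural network potential) gave both energies and geometries. The potential approximates ωB97M-V with def2-TZVPD. A small network taught on like steps at the potential's target DFT level corrected geometries and energies alike.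

Look at the saddle point. C7-C8 at the saddle, 2.28 Å, is longer than C6-C3, 2.11 Å. Wiberg bond orders and charges are from GFN2-xTB. How far has each new bond formed there? The structure shows a bond order of 0.37 for C6-C3 at the saddle and a bond order of 0.28 for C7-C8. And the bonds that were there in the reactants? The alkene carbons share a bond order of 1.39 for C7-C6 at the saddle. Around the cyclopentadiene ring you find a bond order of 1.42 for C3-C4, a bond order of 1.41 for C4-C9 and a bond order of 1.47 for C9-C8. Which partner gives electrons? The cyclopentadiene has given up electron density at the transition state, and the substrate has taken up electron density at the saddle point.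

Now the energy: how high is this step? The scale is gas-phase electronic energy, from the separate molecules. In the calculation, the climb comes out as an activation barrier of 13.2 kcal/mol. And where does the step finish? The computed step closes with a reaction energy that comes to -24.5 kcal/mol between the separate, relaxed molecules of the two sides. A single starting conformer stands behind the barrier. The carbonyl group on the alkene lies under the diene (endo), and the other approach is not told here.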